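`FC(C1C[C@@:2]([NH:6]N=1)(C)[C:4]([NH:5][c:3]1c(Cl)cc(C#N)c(C(F)(F)F)c1)=[O:7])(F)F`

A benzene ring and a pyrazoline ring make up the molecule, and an amide chain joins them: ring carbon C3 of the benzene ring is bonded to the amide nitrogen N5, and ring carbon C2 of the pyrazoline ring is bonded to the carbonyl carbon C4. The structure reads `FC(C1C[C@@:2]([NH:6]N=1)(C)[C:4]([NH:5][c:3]1c(Cl)cc(C#N)c(C(F)(F)F)c1)=[O:7])(F)F`. The benzene ring carries a chloro group on the carbon beside C3, a cyano group on the carbon opposite C3, and a trifluoromethyl group beside the cyano group. C2 is a quaternary stereocentre holding a methyl group, C4, a ring methylene and N6. N6 carries a hydrogen and is bonded to the other ring nitrogen, which is double-bonded to a ring carbon bearing a second trifluoromethyl group. No bond forms or breaks, and the start and the end are drawn alike.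

The motion is a rotation about the carbon-nitrogen bond in an N-aryl amide. That bond is C4-N5: its nitrogen holds H5 and C3, and its carbon holds O7 and C2. The origin of geometries and energies is a neural network potential, OrbMol v2. N6 lies on the C2 side of the amide, and H5 sits on N5 across the chain from it.

Which substituent of N5 lies on the side of O7 before and after the turn? Where do these substituents stand at the top of the path? How far does C4-N5 stretch, and does N5 stay planar? Do the other bonds of the chain hold their values? How far does H5 travel from N6? Do the neighbouring bonds stay still? How much energy does the turn cost, and where does the step end?

The side of O7 is held by C3 in the starting form and by H5 in the final form. At the top of the barrier the torsion O7-C4-N5-H5 comes to 69°; it is about 180° in the starting form and about 10° in the final form. The torsion O7-C4-N5-C3 is about 0° in the starting form, -68° at the top of the barrier and about -175° in the final form. At the top of the barrier C3 and H5 straddle the carbonyl plane and lean toward O7. C4-N5 runs from 1.37 Å in the starting form to 1.45 Å at the top of the barrier and to 1.37 Å in the final form. The sum of the three bond angles at N5 goes from 360° in the starting form to about 345° at the top of the barrier and to 360° in the final form. At the top of the barrier C4-O7 reads 1.20 Å; it is 1.21 Å in the starting form and 1.21 Å in the final form. C4-C2 keeps the value 1.53 Å from start to end. In the starting form the distance H5···N6 is 2.1 Å, at the top of the barrier 3.7 Å, in the final form 3.9 Å. The group joined through C2-C4 turns as well, and a turn about N5-C3 comes with the motion. The potential was fitted to ωB97M-V with def2-TZVPD. Energies attach to each of these forms in turn.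

Barriers count from the starting minimum, as gas-phase electronic energy. The motion crosses a barrier of 18.3 kcal/mol. The path started from a single starting conformer. The step ends 10.2 kcal/mol above its start. The step also carries a return barrier of 8.1 kcal/mol. Just one of the two ways over the top was calculated.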